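A: Start with the ring in `O=[C:4]1[O:1][CH2:7][CH:5]=[CH:8][C@H:9]1c1ccncc1`. It is a lactone: C4 carries the carbonyl oxygen and is bonded to the ring oxygen O1 and to C9.

B: What sits on C9?

A: A hydrogen and a heteroaryl ring of six atoms with one nitrogen, joined through the carbon opposite that nitrogen. C9 is also bonded to C8, and C8 is double-bonded to C5, each of these two alkene carbons bearing one hydrogen. C5 is bonded to the methylene carbon C7, and C7 is bonded to O1, which completes the ring.

B: So six ring atoms, with the alkene between the methylene carbon and the carbon that bears the heteroaryl ring. What is the step?

A: As drawn, it is `O=[C:4]1[O:1][CH2:7][CH:5]=[CH:8][C@H:9]1c1ccncc1>>O=[C:4]=[O:1].c1cc(/[CH:9]=[CH:8]\[CH:5]=[CH2:7])ccn1`.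

B: One molecule goes in and two come out. Which atoms leave?

A: C4 and O1 leave with the carbonyl oxygen, as carbon dioxide, `O=C=O`. The remaining four carbons stay in one chain and make up the diene `C=C/C=C\c1ccncc1`.

B: Which bonds have to go?

A: Two: C9-C4 breaks and C7-O1 breaks. Each of them starts from one end of the O1-C4 bond, and no pair of atoms becomes newly bonded in this step.

B: What does the chain look like in the diene?

A: C9, C8, C5 and C7 form a chain with a double bond at each end and a single bond in the middle. C7 is now a terminal methylene group. The C9-C8 double bond is drawn cis, with the heteroaryl ring and the vinyl group on the same side.

B: And the stereocentre at C9?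

A: C9 is a stereocentre in the lactone and an alkene carbon in the diene, so that centre is gone. The heteroaryl ring takes part in no bond change as drawn.

B: How high is the barrier to this loss of carbon dioxide?

A: No structure was relaxed in a solvent: each number there rests on single points at the gas-phase geometries and is set against the gas phase; energies are electronic, at B3LYP-D3(BJ)/def2-SVP, the barrier counted from the minimum at the reactant end of the path; 0.5 kcal/mol or less counts as about the same. For this step the calculation finds a barrier of 41.1 kcal/mol in the gas phase.

B: The conductor-like model lowers the barrier by 0.6 kcal/mol in acetonitrile and lowers it by 0.3 kcal/mol in toluene: the second counts as about the same as in the gas phase.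

A: SMD lowers the barrier by 0.2 kcal/mol in acetonitrile and raises it by 0.1 kcal/mol in toluene: both count as about the same as in the gas phase.

B: Which of the two continuum models is used, the conductor-like one or SMD, moves the barrier by no more than 0.5 kcal/mol for either solvent.

A: Charges are IAO charges. The labelled atoms are the ring atoms of the lactone, namely the carbonyl carbon C4, the ring oxygen O1, the methylene carbon C7, the alkene carbons C5 and C8, and C9, which bears the heteroaryl ring; C9-C4 and C7-O1 break, C9-C8, C5-C7 and O1-C4 each rise to a double bond, and C8-C5 drops to a single bond.

B: At the transition state the labelled atoms bear about as much charge, signs aside, as at the reactant end of the path.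

A: Of every 100 steps computed alike whose labelled atoms bear about as much charge, signs aside, at the transition state, acetonitrile in the conductor-like model lowers the barrier in 51, leaves it about the same in 33 and raises it in 16: this step is one of the 51 with the lower barrier; in SMD acetonitrile leaves this step's barrier about the same.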